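In `[CH:8]#[N+:6][NH-:3].Fc1ccccc1[C:2]#[CH:7]>>Fc1ccccc1-[c:2]1[cH:8][n:6][nH:3][cH:7]1` the groups on the reacting atoms can be read straight from the drawing. C2 carries the aryl ring, with fluorine on the ring carbon next to the one bonded to C2; C7, the other alkyne carbon, carries one hydrogen. In the other molecule C8 carries one hydrogen, N6 carries a formal positive charge and no further group, and N3 carries a formal negative charge and one hydrogen.

As drawn, from left to right, this step is a 1,3-dipolar cycloaddition of a nitrile imine to an alkyne.

Which bonds are new? Two bonds form, C8-C2 and N3-C7, and the drawn product holds a ring of five atoms: C2, C8, N6, N3 and C7. The aryl group stays on C2.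

What shape does the calculation find on the way there? At the saddle point the reacting atoms form a ring of five atoms. That saddle point and the minima on both sides were optimised at B3LYP-D3(BJ)/def2-SVP in the gas phase, and every other level is a single point on those structures.

Two questions remain open. How far does the barrier differ from level to level, and how high is it at each? And what is the reaction energy at each level?

Unless the sentence names something else, read every energy as electronic energy at B3LYP-D3(BJ)/def2-SVP in the gas phase and every barrier as measured from the separated molecules.

The shifts come one level at a time. From B3LYP-D3(BJ)/def2-SVP to B3LYP/6-31G(d)//B3LYP-D3(BJ)/def2-SVP the barrier, counted from the separated molecules, rises by 4.2 kcal/mol; both barriers are in electronic energy in the gas phase. Next, from B3LYP-D3(BJ)/def2-SVP to B3LYP-D3(BJ)/6-31G(d)//B3LYP-D3(BJ)/def2-SVP the barrier, counted from the separated molecules, falls by 1.1 kcal/mol; both barriers are in electronic energy in the gas phase. Then, from B3LYP-D3(BJ)/def2-SVP to B3LYP-D3(BJ)/def2-TZVP//B3LYP-D3(BJ)/def2-SVP the barrier, counted from the separated molecules, rises by 2.3 kcal/mol; both barriers are in electronic energy in the gas phase. Two levels remain. From B3LYP-D3(BJ)/def2-SVP to ωB97X-D/6-311+G(d,p)//B3LYP-D3(BJ)/def2-SVP the barrier, counted from the separated molecules, rises by 3.2 kcal/mol; both barriers are in electronic energy in the gas phase. Finally, from B3LYP-D3(BJ)/def2-SVP to ωB97X-D/def2-TZVP//B3LYP-D3(BJ)/def2-SVP the barrier, counted from the separated molecules, rises by 4.9 kcal/mol; both barriers are in electronic energy in the gas phase.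

How high is the barrier itself? On these structures, level after level on the same structures (the saddle point and the minima on both sides, from B3LYP-D3(BJ)/def2-SVP), the barrier in electronic energy above the separated molecules in the gas phase reads 6.8 kcal/mol at B3LYP-D3(BJ)/def2-SVP, 11.0 kcal/mol at B3LYP/6-31G(d), 5.7 kcal/mol at B3LYP-D3(BJ)/6-31G(d), 9.1 kcal/mol at B3LYP-D3(BJ)/def2-TZVP, 10.0 kcal/mol at ωB97X-D/6-311+G(d,p) and 11.7 kcal/mol at ωB97X-D/def2-TZVP.

And the reaction energy, from the separate molecules of one side to those of the other? The calculation puts the step at a reaction energy of -111.1 kcal/mol in electronic energy between the separate, relaxed molecules of the two sides at B3LYP-D3(BJ)/def2-SVP in the gas phase. Beside it stand a reaction energy of -106.5 kcal/mol in electronic energy between the separate, relaxed molecules of the two sides at B3LYP/6-31G(d)//B3LYP-D3(BJ)/def2-SVP in the gas phase and a reaction energy of -111.8 kcal/mol in electronic energy between the separate, relaxed molecules of the two sides at B3LYP-D3(BJ)/6-31G(d)//B3LYP-D3(BJ)/def2-SVP in the gas phase. Next come a reaction energy of -102.5 kcal/mol in electronic energy between the separate, relaxed molecules of the two sides at B3LYP-D3(BJ)/def2-TZVP//B3LYP-D3(BJ)/def2-SVP in the gas phase and a reaction energy of -112.7 kcal/mol in electronic energy between the separate, relaxed molecules of the two sides at ωB97X-D/6-311+G(d,p)//B3LYP-D3(BJ)/def2-SVP in the gas phase. The remaining level gives a reaction energy of -111.0 kcal/mol in electronic energy between the separate, relaxed molecules of the two sides at ωB97X-D/def2-TZVP//B3LYP-D3(BJ)/def2-SVP in the gas phase.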